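A benzene ring with two groups opposite each other stands on the left of `Clc1ccc(-[c:8]2[cH:2][cH:6][c:3]([O:13][CH2:5][CH:11]=[CH2:7])[cH:4][cH:12]2)cc1>>Clc1ccc([C:8]2=[CH:2][C@H:6]([CH2:7][CH:11]=[CH2:5])[C:3](=[O:13])[CH:4]=[CH:12]2)cc1`: an allyloxy group on C3 and a para-chlorophenyl group on C8.

The step drawn here, read from left to right, is a Claisen-type [3,3]-sigmatropic rearrangement of an allyl vinyl or allyl aryl ether, sulfide or amine.

Which ring atoms lie beside the oxygen-bearing carbon? C6 and C4 are the two neighbours of C3, and each bears one hydrogen. The new bond goes to C6. C2 stands between C6 and C8, and C12 stands between C4 and C8.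

What does the allyl chain hold? O13 links C3 to the methylene carbon C5. C11 is the middle carbon, with one hydrogen, and C7 is the terminal methylene carbon, joined to C11 by the double bond of the chain.

Which bonds are made and lost outright? One of each. C6-C7 forms, joining the terminal carbon of the chain to the ring. O13-C5 breaks, releasing the chain from the oxygen.

What happens inside the chain? C5-C11 rises to a double bond and C11-C7 drops to a single bond, so C5 becomes the new terminal methylene carbon.

And inside the ring? C3-O13 rises to a double bond. C6-C3 and C6-C2 each drop to a single bond. C2-C8 and C12-C4 each rise to a double bond.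

What is new in `[CH2:5]=[CH:11][CH2:7][C@H:6]1[CH:2]=[C:8](c2ccc(Cl)cc2)[CH:12]=[CH:4][C:3]1=[O:13]`? The six-membered ring is now a cyclohexadienone with its ketone carbon at C3. C6 is a saturated carbon bearing one hydrogen and the allyl group, with a defined configuration as drawn. The para-chlorophenyl group stays on C8.

On geometries from B3LYP-D3(BJ)/def2-SVP throughout: electronic energies in the gas phase, with barriers from the reactant at its lowest located minimum. This step's barrier is 34.6 kcal/mol at B3LYP-D3(BJ)/def2-SVP and 32.4 kcal/mol at B3LYP-D3(BJ)/def2-TZVP: it moves by -2.2 kcal/mol. The class's own record, 2,091 steps computed alike: a median move of -1.3 kcal/mol, eight of ten from -2.2 kcal/mol to -0.1 kcal/mol: this step lies at the lower edge of that span. A next step of this class computed alike: its barrier at B3LYP-D3(BJ)/def2-SVP plus the class's median, give or take 1.2 kcal/mol, is what to expect at B3LYP-D3(BJ)/def2-TZVP: it held in eight of ten or more of these steps. On this step itself 34.6 kcal/mol with the median added gives 33.3 kcal/mol, 0.9 kcal/mol from the 32.4 kcal/mol at B3LYP-D3(BJ)/def2-TZVP: within that allowance.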